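In `OC[c:11]1[n:8][n:4][cH:3][n:9][n:6]1.C[C:2]#[CH:5]>>C[C:2]1=[CH:5][C@H:3]2[N:4]=[N:8][C@:11]1(CO)[N:6]=[N:9]2`, a hydroxymethyl group sits on C11 and a hydrogen on C3, while a methyl group sits on C2 and a hydrogen on C5. The step drawn here, read from left to right, is a Diels-Alder reaction of an azine with an alkyne. The left side holds two molecules. The azine, `OC[c:11]1[n:8][n:4][cH:3][n:9][n:6]1`, is a tetrazine: a six-membered ring of four nitrogen atoms and two carbon atoms, in which a pair of nitrogen atoms separates C11 from C3 on either side. The alkyne, `[CH:5]#[C:2]C`, is propyne, and C2-C5 is its triple bond. The right side holds one molecule, `C[C:2]1=[CH:5][C@H:3]2[N:4]=[N:8][C@:11]1(CO)[N:6]=[N:9]2`, a bicycle in which C11 and C3 are the bridgeheads, joined by three bridges of two atoms each. Both bridgeheads are drawn as stereocentres. Two bonds are new on this side: C11-C2 forms between the carbon bearing the hydroxymethyl group and the carbon bearing the methyl group, and C3-C5 forms between the two carbons bearing hydrogen. As drawn, no bond is lost. C2-C5 drops from a triple to a double bond. N6-N9 and N8-N4 each rise to a double bond, and C11-N6, C11-N8, N9-C3 and N4-C3 each drop to a single bond. In this class two molecules become one; energies, geometries and harmonic frequencies alike come from B3LYP-D3(BJ)/def2-SVP, gas phase; each reaction energy is the difference between the separate, relaxed molecules of the two sides: what the product side has, less what the reactant side has. For this step the calculation gives a reaction energy of -41.5 kcal/mol in electronic energy and of -37.3 kcal/mol with zero-point energy: its correction is +4.2 kcal/mol. Joining two molecules into one turns part of their free motion into vibrations; each vibration holds zero-point energy even at absolute zero, and the product side carries more of that energy: the surplus is the correction. For the 30,156 computed steps of whatever class in which two molecules become one, the largest with 28 non-hydrogen atoms, the median correction is +4.5 kcal/mol, four in five from +3.4 kcal/mol to +5.6 kcal/mol; where no class is known, the rule by the count of molecules serves: add 4.5 kcal/mol to the electronic reaction energy and keep a margin of 1.1 kcal/mol. That margin comes from the classes counted, most of them cycloadditions, and holds less often outside them. Counting this class alone, 182 steps give a median correction of +3.5 kcal/mol, four in five between +3.0 kcal/mol and +3.9 kcal/mol; the step told here stands over that range. The class's own rule puts the reaction energy with zero-point energy of a further step of the class at its electronic reaction energy plus 3.5 kcal/mol, margin 0.5 kcal/mol, and at least four in five of the counted corrections lie that near the median; what the margin covers is the correction's spread, not the error of a reaction energy. On this step, by the count of molecules alone, -41.5 kcal/mol plus 4.5 kcal/mol gives -37.0 kcal/mol, which lies 0.3 kcal/mol from the computed -37.3 kcal/mol: inside the count's margin of 1.1 kcal/mol. With the class's median instead, -41.5 kcal/mol plus 3.5 kcal/mol makes -38.0 kcal/mol, 0.7 kcal/mol away from the computed -37.3 kcal/mol, outside the class's margin of 0.5 kcal/mol; here the rule by the count of molecules comes nearer.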